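`CC(C)C[S@@:5](=O)[O:1][CH2:2][C:4](Cl)=[CH2:7]`

I start with the ring of five reacting atoms: S5, O1, C2, C4 and C7. Here is the step as drawn: `CC(C)C[S@@:5](=O)[O:1][CH2:2][C:4](Cl)=[CH2:7]>>CC(C)C[S:5](=O)([CH2:7][C:4](Cl)=[CH2:2])=[O:1]`. As drawn, from left to right, this step is a [2,3] rearrangement of an allyl sulfinate to an allyl sulfone.

I read the drawing. C7-S5 forms. C2-O1 breaks. C7-C4 drops to a single bond. C4-C2 rises to a double bond. O1-S5 rises to a double bond. Chlorine stands on C4, the middle carbon of the allyl unit. S5 also holds a second oxygen and a branched alkyl group. In the product, C2 is the terminal methylene.

Now I ask my questions. Does the old bond at oxygen give way first, or does the new bond at sulfur lead? How long are the two bonds at the saddle point?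

I go to the saddle point and find lengths of 2.52 Å for C7-S5 and 2.00 Å for C2-O1 at the transition state. The breaking bond starts from C2-O1 measuring 1.42 Å at the reactant end of the path, and the new bond ends at C7-S5 measuring 1.84 Å at the product end of the path.

How far has each bond come? I need a scale: the bond orders are of Wiberg's kind, in the IAO basis and the charges are IAO charges, at B3LYP-D3(BJ)/def2-SVP. C7-S5 has covered 31% of the way to its product bond order at the transition state. C2-O1 has covered 58% of the way to its product bond order. Now the sequence. Along the path C2-O1 changes before C7-S5. I note a synchronicity of 0.70 at the transition state. Where does this point stand on the path? The saddle point is central, and the path has a single stage.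

Does O1 take up electrons as it leaves C2? For O1 I compare O1 with a charge of -0.56 e at the reactant end of the path and O1 with a charge of -0.73 e at the transition state. And what happens at sulfur? For S5 I compare S5 with a charge of 1.21 e at the reactant end of the path and S5 with a charge of 1.42 e at the transition state.

Now the climb. The level is PBE0-D3(BJ)/def2-SVP//B3LYP-D3(BJ)/def2-SVP in the gas phase, the energies are given in electronic energy and a barrier is counted from the reactant at its lowest located minimum, unless something else is named. The calculation gives a barrier of 38.6 kcal/mol above the reactant at its lowest located minimum, in electronic energy at PBE0-D3(BJ)/def2-SVP//B3LYP-D3(BJ)/def2-SVP in the gas phase. Where does the step end? I arrive at a reaction energy that comes to 0.0 kcal/mol between the reactant and the product, each at its lowest located minimum, in electronic energy at PBE0-D3(BJ)/def2-SVP//B3LYP-D3(BJ)/def2-SVP in the gas phase. A basis as small as def2-SVP describes oxidised sulfur poorly. On the same geometries the more reliable ωB97M-V/def2-TZVP gives this step a reaction energy of -10.2 kcal/mol.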